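In `[Cl:3][C:8][Cl:7].C[Si](C)(C)CC[C:1]#[CH:9]>>C[Si](C)(C)CC[C:1]1=[CH:9][C@:8]1([Cl:3])[Cl:7]` two bonds have to be made, C8-C9 and C8-C1, and no bond has to be broken. As drawn, from left to right, this step is an addition of a singlet carbene to an alkyne (a cyclopropene forms). The carbene partner, `[Cl:3][C:8][Cl:7]`, is dichlorocarbene, a molecule of three atoms: its one carbon, C8, bears the chlorine atoms Cl3 and Cl7 and nothing else, and as drawn it has two bonds and no hydrogen. The other partner, `[CH:9]#[C:1]CC[Si](C)(C)C`, is a terminal alkyne, and its triple bond joins C9 and C1. The two alkyne carbons are unlike in what they bear. C9 stands at the end of the chain and carries one hydrogen. C1 carries a chain of two methylene groups, and the second methylene group is attached to a silicon atom with three methyl groups. The silicon atom is separated from C1 by those two methylene groups, and no bond to silicon is made or lost as drawn. The same is true of the bonds to hydrogen and to the methylene chain. Each of the two chlorine atoms stays on C8. Between C9 and C1 the triple bond drops to a double bond. The product, `C[Si](C)(C)CC[C:1]1=[CH:9][C:8]1([Cl:3])[Cl:7]`, is new in one respect: a three-membered ring of C1, C9 and C8, with the double bond inside the ring. C8 now bears two ring bonds and two chlorine atoms, C9 its hydrogen and C1 the silicon-bearing chain. Both barriers are electronic energies in the gas phase, counted from the complex of the two partners, on geometries from B3LYP-D3(BJ)/def2-SVP. Counted from the separated molecules this step's barrier at M06-2X/def2-TZVP is 1.6 kcal/mol: the two first bind to a complex 3.6 kcal/mol below them, and it is from that complex that the climb to the saddle point starts; so the barriers here count from it. At M06-2X/def2-TZVP this step's barrier is 5.2 kcal/mol, at ωB97M-V/def2-TZVP 6.4 kcal/mol: a move by +1.2 kcal/mol. The class's own record, 111 steps computed alike: a median move of +0.9 kcal/mol, eight of ten from +0.4 kcal/mol to +1.6 kcal/mol: this step lies inside that span. For a next step of this class computed alike: add the class's median to the barrier at M06-2X/def2-TZVP and allow for 0.7 kcal/mol: in eight of ten or more of these steps the sum lay that near the barrier at ωB97M-V/def2-TZVP. This step's own sum, 6.1 kcal/mol, misses its barrier at ωB97M-V/def2-TZVP by 0.3 kcal/mol: within the allowance; taken as it is, the barrier at M06-2X/def2-TZVP misses that at ωB97M-V/def2-TZVP by 1.2 kcal/mol; this step is one of the 111 steps counted.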